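`CS(=O)(=O)[N:9]=[N+:8]=[N-:4].NC(=O)[CH:1]=[CH2:2]`

What the two drawings show comes before anything computed. In the azide, a methylsulfonyl group sits on N9, the nitrogen at one end of the chain N9, N8, N4; N8 in the middle bears a formal positive charge, and N4 at the other end bears a formal negative charge and carries no substituent. In the alkene, C1 bears a primary amide group and one hydrogen, while C2 is a methylene end with no group on it. C1 and C2 are joined by the double bond, and the amide carbon is the atom next to C1. The sulfur atom is likewise the neighbour of N9. The reaction as drawn is `CS(=O)(=O)[N:9]=[N+:8]=[N-:4].NC(=O)[CH:1]=[CH2:2]>>CS(=O)(=O)[N:9]1[N:8]=[N:4][CH2:2][C@H:1]1C(N)=O`. Two bonds form, N9-C1 and N4-C2, and these close a ring of five atoms: N9, N8, N4, C2 and C1. C1-C2 drops to a single bond, N9-N8 drops to a single bond, and the formal charges on N8 and N4 are gone from the drawing. The sulfonyl group stays on N9 and the amide group stays on C1, so the two substituents end up on neighbouring ring atoms, while C2 and N4, the two unsubstituted ends, become neighbours as well. What the drawings leave open is the course of the step in energy and in bond change.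

The step drawn here, read from left to right, is a 1,3-dipolar cycloaddition of an azide to an alkene. Here the level is B3LYP-D3(BJ)/def2-SVP in the gas phase, energies are told in electronic energy and a barrier is measured from the complex of the two partners, save where something else is named. The bond orders are of Wiberg's kind, in the IAO basis.

N9 and C1 are the atoms to watch for one new bond, N4 and C2 for the other. Once 27% of the stretch of the path in which the bonds change lies behind, the electronic energy at B3LYP-D3(BJ)/def2-SVP in the gas phase has come to 19.0 kcal/mol above the complex of the two partners; N9-C1 measures 2.36 Å (bond order 0.14), N4-C2 measures 2.28 Å (0.20). Where on the path does the transition state lie? The transition state comes at 46% of the stretch of the path in which the bonds change. How high does the step climb at that point? The climb comes out as a barrier that comes to 21.9 kcal/mol above the complex of the two partners, in electronic energy at B3LYP-D3(BJ)/def2-SVP in the gas phase, set beside a barrier that comes to 25.3 kcal/mol above the complex of the two partners, in electronic energy at ωB97M-V/def2-TZVP//B3LYP-D3(BJ)/def2-SVP in the gas phase. How far have the bond changes come at the transition state? Judged by how far the bond changes have come at the transition state, 37% on average (under 40% early, over 60% late), the transition state is early; the per cent of the stretch says where it lies on the way, which is another measure. The path runs in one stage.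

On the descent, the bonds to read are again N9-C1 and N4-C2. Once 99% of the stretch of the path in which the bonds change lies behind, the electronic energy at B3LYP-D3(BJ)/def2-SVP in the gas phase has come to 5.6 kcal/mol below the complex of the two partners; N9-C1 measures 1.62 Å (bond order 0.86), N4-C2 measures 1.50 Å (0.97). From the point at 99% of that stretch the energy has 9.1 kcal/mol yet to fall to the minimum at the product end of the path. The calculation gives a -14.7 kcal/mol reaction energy between the minima at the two ends of the path, in electronic energy at B3LYP-D3(BJ)/def2-SVP in the gas phase.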